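`C/[CH:9]=[C:3](F)/[CH:6]=[CH:2]\[CH3:4]`

Start with what sits where. C4 is a methyl carbon on C2, and it carries H4. C9 carries a methyl group and is double-bonded to C3, and C3 carries the fluorine. C6 links C3 to C2, and each of C6 and C2 bears one hydrogen.

The step as drawn: `C/[CH:9]=[C:3](F)/[CH:6]=[CH:2]\[CH3:4]>>C[CH2:9]/[C:3](F)=[CH:6]\[CH:2]=[CH2:4]`. H4-C4 breaks and H4-C9 forms. C4-C2 rises to a double bond and C6-C3 rises to a double bond. C2-C6 drops to a single bond and C3-C9 drops to a single bond. The step drawn here, read from left to right, is a [1,5]-sigmatropic hydrogen shift.

From these structures the forecaster reasoned that H4 would travel from one end of the chain to the other. It pictured H4 bridging C4 and C9 in a cyclic array. The forecaster argued that no intermediate would form and that no charge buildup would favour one end over the other. Both bonds to H4 should therefore develop and fade at the same time. The path should then run in a single concerted stage. The forecaster expected the product to lie slightly above the reactant. That should push the transition state slightly toward the product side and leave it in the central region. The forecaster reasoned that the fluorine on C3 would shift the barrier only slightly, because C3 was no terminus. The methyl group on C9 should have a small effect too. The forecaster guessed a barrier close to that of the unsubstituted shifts of this class.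

Now the path. For the record, unless the sentence names something else, read every energy as electronic energy at B3LYP-D3(BJ)/def2-SVP in the gas phase and every barrier as measured from the minimum at the reactant end of the path. Also, bond orders are Wiberg bond orders in the IAO basis and charges are IAO charges.

Watch H4 between C4 and C9: once 5% of the stretch of the path in which the bonds change lies behind, the electronic energy at B3LYP-D3(BJ)/def2-SVP in the gas phase has come to 16.2 kcal/mol above the minimum at the reactant end of the path; H4-C9 measures 2.00 Å (bond order 0.06), H4-C4 measures 1.11 Å (0.89).

How high does the energy go? The calculation finds a barrier that comes to 38.7 kcal/mol in electronic energy above the minimum at the reactant end of the path at ωB97M-V/def2-TZVP//B3LYP-D3(BJ)/def2-SVP in the gas phase. Beside it stands a barrier that comes to 35.0 kcal/mol in electronic energy above the minimum at the reactant end of the path at B3LYP-D3(BJ)/def2-SVP in the gas phase. The blind forecast of 35.0 kcal/mol for the barrier in electronic energy above the minimum at the reactant end of the path at B3LYP-D3(BJ)/def2-SVP in the gas phase was exactly right, which counts as a hit.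

Where does the transition state lie? The transition state lies at 46% of the stretch of the path in which the bonds change. The blind forecast that the transition state would be central holds: judged by how far the bond changes have come at the transition state, 51% on average (under 40% early, over 60% late), the transition state is central; the per cent of the stretch says where it lies on the way, which is another measure.

Do H4-C4 and H4-C9 change together or one after the other? At the transition state, H4-C4 and H4-C9 are about equally far along. H4-C4 has made half of its change by 45% of the stretch of the path in which the bonds change, and H4-C9 has made half of its change by 47% of that stretch. The blind forecast that the two bonds would change together along the path holds: along the path H4-C4 and H4-C9 change together.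

As for the shape of the profile, the forecast that the path would run in one stage holds: the path runs in one stage.

Then the same three atoms, H4, C4 and C9: once 99% of the stretch of the path in which the bonds change lies behind, the electronic energy at B3LYP-D3(BJ)/def2-SVP in the gas phase has come to 15.5 kcal/mol above the minimum at the reactant end of the path; H4-C9 measures 1.11 Å (bond order 0.88), H4-C4 measures 2.06 Å (0.05).

The point at 99% of that stretch is not the path's end: its energy stands 13.0 kcal/mol above the minimum at the product end of the path. The step carries a reaction energy that comes to 2.5 kcal/mol in electronic energy between the minima at the two ends of the path at B3LYP-D3(BJ)/def2-SVP in the gas phase.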